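`CS[C:7](=[S:4])[O:3][c:1]1ccccc1`

How far does C1 stand from O3 and from S4 at the top of this step? We write it on the board: `CS[C:7](=[S:4])[O:3][c:1]1ccccc1>>CS[C:7]([S:4][c:1]1ccccc1)=[O:3]`. As drawn, from left to right, this step is a 1,3 shift of an aryl group from oxygen to sulfur in O-aryl thiono compounds.

Let us read the drawing slowly. On the left, C7 is double-bonded to S4 and single-bonded to O3, and O3 holds the phenyl ring through C1. On the right, S4 holds the ring through C1, and C7 is double-bonded to O3. The methylthio group stays on C7 on both sides, next to the reacting atoms, and the ring carries no other group. So C1-S4 forms, C1-O3 breaks, O3-C7 rises to a double bond and C7-S4 drops to a single bond.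

What do these changes look like at the saddle point? The calculation locates it with a single imaginary frequency of 564i cm-1. The optimised structure has 2.32 Å for C1-S4 and 1.88 Å for C1-O3 at the transition state. For scale, the path starts with a C1-O3 distance of 1.40 Å at the reactant end of the path and ends with a C1-S4 distance of 1.79 Å at the product end of the path.

How far has each bond come? We need a word on terms here: by bond order is meant the Wiberg bond order in the IAO basis, by charge the IAO charge, at B3LYP-D3(BJ)/def2-SVP. The saddle point has a bond order of 0.52 for C1-S4 at the transition state and a bond order of 0.42 for C1-O3. C1-S4 has covered 51% of the way to its product bond order, and C1-O3 has covered 56% of the way to its product bond order. Around C7 we find a bond order of 1.43 for O3-C7 and a bond order of 1.33 for C7-S4. Where does this place the saddle point between the two ends? The two forming and breaking bonds have made 53% of their change in bond order on average, and the saddle point is central. What of the path as a whole? Along the path the bonds change in one stage.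

Which heteroatom takes up electrons as the ring crosses over? For sulfur we set -0.15 e on S4 at the reactant end of the path beside -0.05 e on S4 at the transition state. For oxygen we set -0.29 e on O3 at the reactant end of the path beside -0.37 e on O3 at the transition state.

Now we turn to the energies: the setting, unless another is named: electronic energy, PBE0-D3(BJ)/def2-TZVP//B3LYP-D3(BJ)/def2-SVP, the gas phase, with a barrier measured from the minimum at the reactant end of the path. How high is the pass between the two structures? The calculation gives a barrier of 39.1 kcal/mol at PBE0-D3(BJ)/def2-TZVP//B3LYP-D3(BJ)/def2-SVP in the gas phase, in electronic energy, above the minimum at the reactant end of the path. And where does the step end? The computed path closes with a -15.6 kcal/mol reaction energy at PBE0-D3(BJ)/def2-TZVP//B3LYP-D3(BJ)/def2-SVP in the gas phase, in electronic energy, between the minima at the two ends of the path.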